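Question: how high is the barrier of the step `[N-:3]=[N+:8]=[O:1].N#CC[C:2]1=[CH:5]CCCC1>>N#CC[C@@:2]12CCCC[C@@H:5]1[N:3]=[N:8][O:1]2`, and what is its reaction energy, at each level of theory on hand?

The six-membered ring of `N#CC[C:2]1=[CH:5]CCCC1` holds a double bond between C2 and C5. C2 carries the cyanomethyl group and C5 carries one hydrogen, and each of the two is also bonded to a ring methylene. In `[N-:3]=[N+:8]=[O:1]`, N8 is the central atom, with O1 at one end and N3 at the other; N8 bears the formal positive charge and N3 the formal negative one. Two bonds form, O1-C2 and N3-C5, and `N#CC[C@@:2]12CCCC[C@@H:5]1[N:3]=[N:8][O:1]2` carries a new ring of five atoms: O1, C2, C5, N3 and N8. C2-C5 drops to a single bond, and so does O1-N8.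

As drawn, from left to right, this step is a 1,3-dipolar cycloaddition of nitrous oxide to an alkene.

At the saddle point the reacting atoms form a ring of five atoms. This saddle point and the minima on both sides were optimised at B3LYP-D3(BJ)/def2-SVP, and each remaining level is a single point on those geometries. What barrier does the geometry's own level give? What do the single points give? Which reaction energy goes with each level? By how much does each single point differ from the geometry's own level?

The setting, unless another is named: electronic energy, B3LYP-D3(BJ)/def2-SVP, the gas phase, with a barrier measured from the separated molecules. The reference value for this step is a barrier of 24.7 kcal/mol in electronic energy above the separated molecules at B3LYP-D3(BJ)/def2-SVP in the gas phase. The first single point returns a barrier of 28.8 kcal/mol in electronic energy above the separated molecules at B3LYP/6-31G(d)//B3LYP-D3(BJ)/def2-SVP in the gas phase. The second returns a barrier of 22.3 kcal/mol in electronic energy above the separated molecules at B3LYP-D3(BJ)/6-31G(d)//B3LYP-D3(BJ)/def2-SVP in the gas phase. The third returns a barrier of 29.4 kcal/mol in electronic energy above the separated molecules at ωB97X-D/def2-SVP//B3LYP-D3(BJ)/def2-SVP in the gas phase. The fourth returns a barrier of 30.2 kcal/mol in electronic energy above the separated molecules at ωB97M-V/def2-TZVP//B3LYP-D3(BJ)/def2-SVP in the gas phase.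

Now the reaction energies, in the same sequence. The geometry's own level gives a reaction energy that comes to -7.9 kcal/mol in electronic energy between the separate, relaxed molecules of the two sides at B3LYP-D3(BJ)/def2-SVP in the gas phase. The first single point returns a reaction energy that comes to -6.4 kcal/mol in electronic energy between the separate, relaxed molecules of the two sides at B3LYP/6-31G(d)//B3LYP-D3(BJ)/def2-SVP in the gas phase. The second returns a reaction energy that comes to -12.7 kcal/mol in electronic energy between the separate, relaxed molecules of the two sides at B3LYP-D3(BJ)/6-31G(d)//B3LYP-D3(BJ)/def2-SVP in the gas phase. The third returns a reaction energy that comes to -11.8 kcal/mol in electronic energy between the separate, relaxed molecules of the two sides at ωB97X-D/def2-SVP//B3LYP-D3(BJ)/def2-SVP in the gas phase. The fourth returns a reaction energy that comes to -13.2 kcal/mol in electronic energy between the separate, relaxed molecules of the two sides at ωB97M-V/def2-TZVP//B3LYP-D3(BJ)/def2-SVP in the gas phase.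

The remaining question concerns the shift of each barrier, taken in the same sequence once again.

Set against B3LYP-D3(BJ)/def2-SVP, B3LYP/6-31G(d)//B3LYP-D3(BJ)/def2-SVP raises the barrier, counted from the separated molecules, by 4.1 kcal/mol; both barriers are in electronic energy in the gas phase. Set against B3LYP-D3(BJ)/def2-SVP, B3LYP-D3(BJ)/6-31G(d)//B3LYP-D3(BJ)/def2-SVP lowers the barrier, counted from the separated molecules, by 2.4 kcal/mol; both barriers are in electronic energy in the gas phase. Set against B3LYP-D3(BJ)/def2-SVP, ωB97X-D/def2-SVP//B3LYP-D3(BJ)/def2-SVP raises the barrier, counted from the separated molecules, by 4.7 kcal/mol; both barriers are in electronic energy in the gas phase. Set against B3LYP-D3(BJ)/def2-SVP, ωB97M-V/def2-TZVP//B3LYP-D3(BJ)/def2-SVP raises the barrier, counted from the separated molecules, by 5.5 kcal/mol; both barriers are in electronic energy in the gas phase.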